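`CC(C)(C)[C@@H:7](C)[C:9](=O)[CH:5]=[N+:8]=[N-:2]`

Two bonds have to break and one has to form: C7-C9 breaks, C5-N8 breaks and C7-C5 forms. Alongside those, C9-C5 rises to a double bond and N8-N2 rises to a triple bond.

Let us put the molecule on the board and see what that means for the skeleton. We start from `C[C@@H:7]([C:9](=O)[CH:5]=[N+:8]=[N-:2])C(C)(C)C`. C7 carries a methyl group, a tert-butyl group and a hydrogen, and it is bonded to the carbonyl carbon C9. C9 is bonded to C5, and C5 carries a hydrogen and the chain of two nitrogens, N8 and then N2, with the formal positive charge on N8 and the formal negative charge on N2. The products are `C[C@@H:7]([CH:5]=[C:9]=O)C(C)(C)C` and `[N:8]#[N:2]`. In the first of these, C7 is bonded to C5, so the carbon with its three substituents has moved over by one atom. C9 keeps its oxygen and now has C5 as its only carbon neighbour. N8 and N2 leave as a molecule of their own.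

So the board shows one step with a lot going on, and we have a few things to ask of it. How high is the pass? Where along the path does it lie? And do the three connections change together, or does one go and then the others?

We fix our terms now. What follows is electronic energy at B3LYP-D3(BJ)/def2-SVP in the gas phase wherever nothing else is named, with each barrier counted from the minimum at the reactant end of the path. And by bond order is meant the Wiberg bond order in the IAO basis, by charge the IAO charge.

Now we walk the path from the reactant end. Our eye goes to the three connections among C5, C7, C9 and N8, and at 1% of the stretch of the path in which the bonds change the electronic energy at B3LYP-D3(BJ)/def2-SVP in the gas phase is 17.7 kcal/mol above the minimum at the reactant end of the path, with C7-C5 at 2.54 Å (bond order 0.01), C7-C9 at 1.55 Å (0.94), C5-N8 at 1.51 Å (1.13).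

Next we go to the saddle point itself. Where does it lie? The transition state comes at 36% of the stretch of the path in which the bonds change, and judged by how far the bond changes have come, the transition state is early. How high is it? The calculation gives a 42.9 kcal/mol barrier in electronic energy above the minimum at the reactant end of the path at B3LYP-D3(BJ)/def2-SVP in the gas phase, and beside that stands a 33.0 kcal/mol barrier in electronic energy above the minimum at the reactant end of the path at ωB97M-V/def2-TZVP//B3LYP-D3(BJ)/def2-SVP in the gas phase.

That leaves the question of sequence. Along the path the bonds change in one stage. Within that single passage, along the path C5-N8 changes before C7-C5, and along the path C5-N8 changes before C7-C9. Bond by bond, C5-N8 is half changed at 16% of the stretch of the path in which the bonds change, C7-C9 is half changed at 61% of that stretch, and C7-C5 is half changed at 64% of that stretch.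

Now we go on to the same three connections near the end of the stretch, where the nitrogen pair has departed, and at 97% of the stretch of the path in which the bonds change the electronic energy at B3LYP-D3(BJ)/def2-SVP in the gas phase is 0.1 kcal/mol above the minimum at the reactant end of the path, with C7-C5 at 1.59 Å (bond order 0.88), C7-C9 at 2.17 Å (0.09), C5-N8 at 2.97 Å (0.00).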